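The forecaster thought first of a ring of six reacting atoms in `C[C:5](C#N)([CH3:8])[CH2:3][OH:6]`. It pictured the hydroxyl hydrogen and a methyl hydrogen meeting as dihydrogen. The drawn products are `[CH2:8]=[C:5](C)C#N`, `[CH2:3]=[O:6]` and `[H][H]`. Three bonds break, C8-H8, C5-C3 and O6-H6, and one bond, H8-H6, forms.

How high would the barrier be? The forecaster reasoned that joining two hydrogens in a cyclic transition state should be hard. It thought the hydroxyl hydrogen protic, but it expected the methyl hydrogen to have hardly any hydridic character, so it expected scant polar help. The forecaster argued that the cyano group should ease matters by stabilising whatever builds up on its carbon and by conjugating with the new double bond. It reasoned that a ring of six should cost less than a ring of four. It assumed that a pure functional with a small basis would give barriers somewhat on the low side. The guessed barrier would still be very high.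

What would the saddle point look like? The forecaster reasoned that the strong carbon-hydrogen bond has to give way, so the dihydrogen should be largely made there. It expected the hydrogen-hydrogen contact to be only moderately longer than in dihydrogen itself. The forecaster thought that the oxygen-hydrogen bond should be strongly stretched, since the hydrogen would have to leave as the carbonyl develops. The forecaster concluded that the transition state would be late.

The energies at B97-D3/def2-mSVP are electronic energies in the gas phase, each side as the set optimised it, the molecules of a side together as one complex: the energies and the saddle point come from the data set of Grambow, Pattanaik and Green, which checked that the motion of the imaginary mode fits the bonds that change and reports no path followed down from the saddle point. Ours, at B3LYP-D3(BJ)/def2-SVP on the set's geometries, are the bond orders (Wiberg, IAO basis), the IAO charges and any energy named at that level.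

How close are the two hydrogens? The optimised saddle point has an H8-H6 distance of 0.86 Å at the transition state, beside an H8-H6 distance of 0.75 Å in the products' complex. On this contact, the blind forecast of 0.95 Å for H8-H6 at the transition state was 0.09 Å too long, which counts as a hit.

Where does the hydroxyl hydrogen stand? The calculation finds an O6-H6 distance of 0.97 Å in the reactant and an O6-H6 distance of 1.43 Å at the transition state. The forecast of 1.40 Å for O6-H6 was 0.03 Å too short, which counts as a hit.

What of the other two breaking bonds? The carbon skeleton shows a C5-C3 distance of 1.55 Å in the reactant and a C5-C3 distance of 2.36 Å at the transition state. For the methyl hydrogen the same two pictures give a C8-H8 distance of 1.10 Å in the reactant and a C8-H8 distance of 1.53 Å at the transition state. The mode at the saddle point has a single imaginary frequency of 1005i cm-1.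

How far has each bond come in bond order? For the new bond, H8-H6 has made 56% of its change in bond order at the transition state. Among the breaking bonds, C5-C3 has made 73% of its change in bond order, and O6-H6 has made 69% of its change in bond order. For the methyl side, C8-H8 has made 65% of its change in bond order. Over all of them, the four forming and breaking bonds have made 66% of their change in bond order on average. As to the place of the saddle point, the blind forecast that the transition state would be late holds: the transition state is late.

How do the energies come out? Between the two sides lies a 38.3 kcal/mol reaction energy. The way back has a reverse barrier of 29.8 kcal/mol above the products' complex. In the forward direction the computed climb is a 68.1 kcal/mol barrier above the reactant. Against that number, the blind forecast of 92.0 kcal/mol for the barrier was 23.9 kcal/mol too high.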